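Bonds to track in `COC(=O)c1cc[c:5]([O:6]/[CH:9]=[N:7]/C)nc1>>COC(=O)c1cc[c:5]([N:7](C)[CH:9]=[O:6])nc1`: C5-N7 is the one to make, C5-O6 the one to break. As drawn, from left to right, this step is a Chapman rearrangement.

The molecule on the left, `C/[N:7]=[CH:9]/[O:6][c:5]1ccc(C(=O)OC)cn1`, is a pyridine with a methyl ester on its ring. That ring has six members, one of them nitrogen. C5 is the ring carbon directly bonded to the ring nitrogen, and the ester group stands on the ring carbon opposite C5. O6 sits on C5 and links the ring to C9. C9 carries one hydrogen and a double bond to N7, and a methyl group sits on N7, so O6, C9 and N7 form an open three-atom chain with the ring at its oxygen end. The molecule on the right, `COC(=O)c1cc[c:5]([N:7](C)[CH:9]=[O:6])nc1`, is a formamide: the pyridine ring is attached through N7, which is bonded to C5, C9 and its methyl group, and O6 is a carbonyl oxygen with C9 as its only bonded neighbour. Within the chain, O6-C9 rises to a double bond and C9-N7 drops to a single bond. Neither side carries a formal charge, and the two molecules are isomers.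

Each reaction energy is the difference between the reactant and the product, each at its lowest located minimum: what the product side has, less what the reactant side has; throughout this class one molecule becomes another; geometries, harmonic frequencies and energies are all computed at B3LYP-D3(BJ)/def2-SVP in the gas phase; each species counts as an ideal gas at 1 atm, 298.15 K. The electronic reaction energy of this step, -24.5 kcal/mol, becomes -23.3 kcal/mol in free energy: the correction amounts to +1.2 kcal/mol. By itself the entropy term is +0.5 kcal/mol: no molecule is gained or lost, so little free motion is traded for vibration or back; the rest of the correction, +0.7 kcal/mol, is zero-point energy and thermal enthalpy. Across all classes, over 14,077 computed steps in which one molecule becomes another (none larger than 26 non-hydrogen atoms), the correction has a median of 0.0 kcal/mol, and four in five lie between -1.7 kcal/mol and +2.8 kcal/mol; for any such step of a class not counted here the electronic reaction energy stands as the estimate; margin 2.8 kcal/mol. Narrowed to this class (151 counted steps) the median correction is +1.0 kcal/mol and four in five fall between +0.4 kcal/mol and +1.9 kcal/mol; this step's own correction lies inside that range. On a further step of the class the estimate of the reaction energy in free energy is its electronic reaction energy plus 1.0 kcal/mol, give or take 0.9 kcal/mol (how far that range reaches from its median); neither margin says how accurate a reaction energy is at this level: each measures the spread of the correction. Worked on this step, the rule by the count of molecules keeps -24.5 kcal/mol; computed: -23.3 kcal/mol; 1.2 kcal/mol apart, inside the count's margin of 2.8 kcal/mol. With the class's median instead, -24.5 kcal/mol plus 1.0 kcal/mol makes -23.5 kcal/mol, 0.2 kcal/mol away from the computed -23.3 kcal/mol, inside the class's margin of 0.9 kcal/mol; here the class's rule comes nearer.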